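The forecaster had the structures to look at, the two bonds that change, the level and the medium. It had no number from the calculation, and it had to get the barrier, the lengths and the position of the transition state from reading the drawing alone.

As drawn, the step is `FC(F)[C@@:1]12O[C@@H:3]([CH:9]=[CH:4]1)[C:5](C(F)(F)F)=[C:8]2C(F)(F)F>>FC(F)[c:1]1o[cH:3][c:5](C(F)(F)F)[c:8]1C(F)(F)F.[CH:4]#[CH:9]`. The step drawn here, read from left to right, is a retro-Diels-Alder loss of an alkyne from a 7-oxanorbornadiene to a furan.

Start with the left side. C1 and C3 are the two bridgeheads, tied to each other through the ring oxygen. C1 carries the difluoromethyl group and C3 a single hydrogen. C8 is bonded to C1 and C5 is bonded to C3, each of them bears a trifluoromethyl group, and a double bond joins the two. C4 and C9 make up the unsubstituted bridge, a carbon-carbon double bond with C4 on C1 and C9 on C3. On the right side, C1-C4 and C3-C9 break, and C4 and C9 leave as the alkyne `C#C`. The other atoms stay behind as the furan `FC(F)c1occ(C(F)(F)F)c1C(F)(F)F`, a five-membered ring with the oxygen in it.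

The forecaster reasoned that forming the furan and releasing a small gas molecule would give the step a strong push forward. It judged that this push would place the transition state in the central region, with both breaking bonds stretched past a normal single bond and still short of severed. The forecaster reasoned that the difluoromethyl group on C1 would leave C1-C4 a little longer than C3-C9 at the transition state. The forecaster thought that the two trifluoromethyl groups would weaken the stabilisation of the new furan and keep the barrier from being very low. It reasoned that an unsubstituted alkyne would be a poor partner to release and that this would balance part of the pull toward the furan.

Now to the calculation, and to the question of how far the two breaking bonds stretch. On the side with the difluoromethyl group it has C1-C4 measuring 1.55 Å at the reactant end of the path and C1-C4 measuring 2.12 Å at the transition state. The forecast of 2.18 Å for C1-C4 is 0.06 Å longer than the calculated value and counts as a hit. The bond on the hydrogen-bearing bridgehead comes with C3-C9 measuring 1.55 Å at the reactant end of the path and C3-C9 measuring 2.17 Å at the transition state. For that distance, the forecast of 2.10 Å for C3-C9 is 0.07 Å shorter than the calculated value and counts as a hit. Side by side, C3-C9 at the transition state, 2.17 Å, is longer than C1-C4, 2.12 Å.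

Lengths are one measure, and the electrons in the bonds are another. For that second measure, by bond order is meant the Wiberg bond order in the IAO basis, by charge the IAO charge, at B3LYP-D3(BJ)/def2-SVP. The two breaking bonds stand at a bond order of 0.39 for C1-C4 at the transition state and a bond order of 0.38 for C3-C9. C1-C4 has covered 59% of the way to its product bond order, and C3-C9 has covered 61% of the way to its product bond order. Counting both, on average the two breaking bonds stand at 60% of their change in bond order. On where the transition state lies along the path, the blind forecast that the transition state would be central holds: the saddle point is central.

How evenly do the two bonds go? The calculation assigns a synchronicity of 0.99 at the transition state, and C3-C9 and C1-C4 are about equally far along at the transition state. Along the path C3-C9 and C1-C4 change together, and along the path the bonds change in one stage.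

The next thing to ask about is the furan ring taking shape and the alkyne leaving. The ring holds a bond order of 1.25 for C1-C8 at the transition state, a bond order of 1.28 for C5-C3 and a bond order of 1.48 for C8-C5. The departing bridge has a bond order of 2.49 for C9-C4. Its two carbons carry -0.15 e on C9 at the reactant end of the path and then -0.20 e on C9 at the transition state on the one side, with -0.16 e on C4 at the reactant end of the path and then -0.20 e on C4 at the transition state on the other.

What remains is the price of all this: how the two ends of the step compare, and how high the climb is. For the energies, what follows is free energy (low modes after Grimme, 1 M) at ωB97M-V/def2-TZVP on geometries from B3LYP-D3(BJ)/def2-SVP in the gas phase wherever nothing else is named, with each barrier counted from the minimum at the reactant end of the path. The step carries a reaction energy in free energy (low modes after Grimme, 1 M) between the minima at the two ends of the path at ωB97M-V/def2-TZVP//B3LYP-D3(BJ)/def2-SVP in the gas phase that comes to 8.4 kcal/mol. At this level and between these minima the step is uphill, so the forecaster's guess of a strong push forward does not hold here. The climb comes out as a barrier of 37.9 kcal/mol in free energy (low modes after Grimme, 1 M) above the minimum at the reactant end of the path at ωB97M-V/def2-TZVP//B3LYP-D3(BJ)/def2-SVP in the gas phase. The blind forecast of 30.0 kcal/mol for the barrier in free energy (low modes after Grimme, 1 M) above the minimum at the reactant end of the path at ωB97M-V/def2-TZVP//B3LYP-D3(BJ)/def2-SVP in the gas phase lies 7.9 kcal/mol under the calculated value.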